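`O=c1o[cH:5][cH:6][cH:1][cH:8]1.NC(=O)[CH:2]=[CH2:4]>>NC(=O)[C@@H:2]1[C@H:8]2C(=O)O[C@H:5]([CH:6]=[CH:1]2)[CH2:4]1`

`O=c1o[cH:5][cH:6][cH:1][cH:8]1.C1CC1[CH:2]=[CH2:4]>>O=C1O[C@@H:5]2[CH:6]=[CH:1][C@H:8]1[C@@H:2](C1CC1)[CH2:4]2`

Read from left to right, both reactions drawn here are of one class: each is a Diels-Alder reaction of a 2-pyrone with an alkene.

Both reactions start from the same diene, the pyrone `O=c1[cH:8][cH:1][cH:6][cH:5]o1`: a six-membered ring of one oxygen and five carbons. The ring carbonyl carbon stands between that oxygen and C8, and C5 is the ring carbon on the oxygen's other side. C6-C5 and C8-C1 are the two double bonds drawn in the ring. Each partner is an alkene with C2-C4 as its double bond, and C4 is a plain methylene end. In both reactions two bonds form, C8-C2 and C5-C4, and nothing breaks as drawn. C2-C4, C8-C1 and C6-C5 each drop to a single bond, and C1-C6 rises to a double bond. The one change is the group on C2, an atom that gains a bond: the carbamoyl member has a carbamoyl group there, joined through its carbonyl carbon, and the cyclopropyl member has a cyclopropyl ring, joined through one ring carbon. Each product is a bridged bicyclic lactone with C5 and C8 as bridgeheads, linked by three two-atom bridges: the lactone oxygen with the carbonyl carbon, C6 with C1, and C4 with C2.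

At 1.0 kcal/mol or less a gap counts as too close to call; each structure is optimised at B3LYP-D3(BJ)/def2-SVP, and the harmonic frequencies are computed on it at the same level; either member's barrier starts from the separated molecules; the numbers compared are barriers at B3LYP-D3(BJ)/def2-SVP in the gas phase; the free energies are for 298.15 K, each molecule taken as an ideal gas at 1 atm; at the saddle point the two molecules move as one: of two molecules' translation and rotation only one molecule's is left, and the free energy counts that loss where the electronic energy does not.

In electronic energy one finds a barrier of 11.0 kcal/mol for the carbamoyl member and of 16.4 kcal/mol for the cyclopropyl member; between the two lies a gap of 5.4 kcal/mol, the carbamoyl member being the lower.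

In free energy the barrier is 26.1 kcal/mol for the carbamoyl member and 31.0 kcal/mol for the cyclopropyl member; the gap is 4.9 kcal/mol, and the lower barrier is the carbamoyl member's.

Between electronic energy and free energy the two barriers move by +15.1 kcal/mol (the carbamoyl member) and +14.6 kcal/mol (the cyclopropyl member); the gap, the cyclopropyl member's barrier less the carbamoyl member's, goes from +5.4 kcal/mol to +4.9 kcal/mol: a move of 0.5 kcal/mol.

For the 183 pairs counted in this class, which 132 reactions make up, the sizes of the moves have these medians: 15.0 kcal/mol for a barrier, 0.4 kcal/mol for a gap; for eight of ten gaps the move is 0.7 kcal/mol or less; among the 132 pairs with a called gap in electronic energy the order is the same in free energy for 119, the other way round for 1 and too close to call for 12; this pair is one of those counted.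

When a further pair of the class is taken up, the gap in electronic energy carries over to free energy as it is, within 0.7 kcal/mol in eight cases of ten; a single barrier is another matter: its median move, 15.0 kcal/mol, is at least twice the gap's, 0.4 kcal/mol; what is counted is what the change of the kind of energy does to a pair's gap, not the error of the harmonic treatment.

This pair's own move of the gap, 0.5 kcal/mol, lies within the 0.7 kcal/mol that covers eight cases of ten; the carbamoyl member has the lower barrier in electronic energy and in free energy alike: the order holds.

How often such an estimate holds was counted on some computed cases of the class; for further cases it may hold less often.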